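`CC[C:9]#[N+:4][CH2-:2].C[C:7]#[C:6]Br`

Two hydrogens sit on C2, an ethyl group on C9, a methyl group on C7 and a bromine atom on C6 in the reaction as drawn: `CC[C:9]#[N+:4][CH2-:2].C[C:7]#[C:6]Br>>CC[C:9]1=[N:4][CH2:2][C:7](C)=[C:6]1Br`. The step drawn here, read from left to right, is a 1,3-dipolar cycloaddition of a nitrile ylide to an alkyne.

The ylide partner offers a chain of three reacting atoms, C2, N4 and C9. Its methylene end, C2, carries a formal negative charge, and N4, in the middle of the chain, carries a formal positive charge. N4 bears no substituent; its two neighbours are C2 and C9, and the drawing joins it to C9 by a carbon-nitrogen triple bond. C9 carries the ethyl group, whose methylene carbon stands directly next to this reacting atom. The alkyne partner offers two reacting atoms, C6 and C7, each with one substituent and neither with a hydrogen: bromine on C6, methyl on C7.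

Two bonds form in this step, and each links an end of the three-atom chain to one alkyne carbon. C9-C6 forms between the ethyl-bearing carbon and the bromine-bearing carbon. C2-C7 forms between the methylene end and the methyl-bearing carbon. C9 and C2 are then connected through C6 and C7 as well as through N4, so a ring closes.

The product is a five-membered ring of four carbons and one nitrogen. Going round it, the atoms run C9, N4, C2, C7, C6 and back to C9. C6-C7, a triple bond in the alkyne, is drawn as a double bond in the product, and the carbon-nitrogen link at C9 is drawn as a double bond. The formal charges of the ylide are gone from the drawing, and N4 and C2 are both neutral. Every atom of the two partners remains in the product. Bromine stays on C6, now next to the ethyl-bearing C9, and methyl stays on C7, now next to C2, which keeps its two hydrogens as a ring methylene.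

Counted from the complex of the two partners, the energies are electronic, at B3LYP-D3(BJ)/def2-SVP in the gas phase; how far a bond has come is measured by the share made of its change in Wiberg bond order from end to end of the path. 11.8 kcal/mol is the barrier, -93.4 kcal/mol the reaction energy. The saddle point in numbers: C9-C6 2.41 Å (bond order 0.19) and C2-C7 2.73 Å (bond order 0.15). 16%: so far, on the mean, the two forming bonds have come at the saddle point; over 46 steps of the class, computed alike, the median is 16%, and the middle eight tenths run from 14% to 20%: this step lies inside that span. Of these steps the half with a reaction energy of -91.5 kcal/mol or under has its saddle points at a median of 16%, the other half at 17%: in this class the two halves do not part clearly; this step is of the more downhill half. Beside two other classes computed alike, from the most downhill on, each with its median reaction energy and the median of how far the bonds have come at its saddle points: this step's class, 46 steps: -91.5 kcal/mol, 16%; a transfer of two hydrogens from an amine borane to an imine, 36 steps: -19.1 kcal/mol, 38%; a cheletropic loss of sulfur dioxide from a 3-sulfolene to a diene, 408 steps: +1.1 kcal/mol, 54%. At the more reliable ωB97M-V/def2-TZVP the median reaction energy for the cheletropic loss of sulfur dioxide from a 3-sulfolene to a diene would be about +14 kcal/mol in place of +1.1 kcal/mol.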